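How high is the barrier of this step at each level of theory, and by how much does each barrier differ from the one at the level that gave the geometries?

The alcohol `[OH:4][CH2:9]C(F)F` carries a difluoromethyl group on C9, the carbon that also bears O4 and the hydrogen H9; O4 in turn bears H4. The imine `C[C:2](C)=[N:3]c1ccccc1Cl` has two methyl groups on C2, and N3 carries a benzene ring with a chlorine on the ring carbon next to the one bonded to N3. The reaction as drawn is `FC(F)[CH2:9][OH:4].C[C:2](C)=[N:3]c1ccccc1Cl>>FC(F)[CH:9]=[O:4].C[CH:2](C)[NH:3]c1ccccc1Cl`.

As drawn, from left to right, this step is an uncatalysed transfer of two hydrogens from an alcohol to an imine.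

Reading the two sides, H9 leaves C9 and lands on C2, while H4 leaves O4 and lands on N3. So H9-C2 and H4-N3 form, and H9-C9 and O4-H4 break. C9-O4 rises to a double bond, and C2-N3 drops to a single bond. On the right, C2 holds its two methyl groups and the former H9, and N3 holds its ring and the former H4.

How high does the saddle point of this step stand above the separated molecules? And how much does that number differ from one level to another, with the structures left as they are?

The saddle point and the minima on both sides were optimised at B3LYP-D3(BJ)/def2-SVP in gas phase, and each further level is a single point on those structures. The level is B3LYP-D3(BJ)/def2-SVP in the gas phase, the energies are given in electronic energy and a barrier is counted from the separated molecules, unless something else is named. For the geometry's own level, the calculation finds a 16.4 kcal/mol barrier in electronic energy above the separated molecules at B3LYP-D3(BJ)/def2-SVP in the gas phase. The first of the single points yields an 18.8 kcal/mol barrier in electronic energy above the separated molecules at B3LYP-D3(BJ)/6-31G(d)//B3LYP-D3(BJ)/def2-SVP in the gas phase. The second comes out at a 25.5 kcal/mol barrier in electronic energy above the separated molecules at M06-2X/6-31G(d)//B3LYP-D3(BJ)/def2-SVP in the gas phase. The third brings a 26.5 kcal/mol barrier in electronic energy above the separated molecules at ωB97X-D/6-311+G(d,p)//B3LYP-D3(BJ)/def2-SVP in the gas phase.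

What separates the two sides of the equation, each taken as relaxed molecules apart? The optimised minima give the step a reaction energy of 0.5 kcal/mol in electronic energy between the separate, relaxed molecules of the two sides at B3LYP-D3(BJ)/def2-SVP in the gas phase. Its first single-point counterpart is a reaction energy of 1.2 kcal/mol in electronic energy between the separate, relaxed molecules of the two sides at B3LYP-D3(BJ)/6-31G(d)//B3LYP-D3(BJ)/def2-SVP in the gas phase. The second is a reaction energy of 2.2 kcal/mol in electronic energy between the separate, relaxed molecules of the two sides at M06-2X/6-31G(d)//B3LYP-D3(BJ)/def2-SVP in the gas phase. The third is a reaction energy of 1.8 kcal/mol in electronic energy between the separate, relaxed molecules of the two sides at ωB97X-D/6-311+G(d,p)//B3LYP-D3(BJ)/def2-SVP in the gas phase.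

How far, then, does each barrier stand from the one at the level of the geometries? Taking the levels in the same sequence, one at a time, the answer comes in three parts.

From B3LYP-D3(BJ)/def2-SVP to B3LYP-D3(BJ)/6-31G(d)//B3LYP-D3(BJ)/def2-SVP the barrier, counted from the separated molecules, rises by 2.4 kcal/mol; both barriers are in electronic energy in the gas phase.

Next, from B3LYP-D3(BJ)/def2-SVP to M06-2X/6-31G(d)//B3LYP-D3(BJ)/def2-SVP the barrier, counted from the separated molecules, rises by 9.1 kcal/mol; both barriers are in electronic energy in the gas phase.

Finally, from B3LYP-D3(BJ)/def2-SVP to ωB97X-D/6-311+G(d,p)//B3LYP-D3(BJ)/def2-SVP the barrier, counted from the separated molecules, rises by 10.1 kcal/mol; both barriers are in electronic energy in the gas phase.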